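`O=c1o[cH:4][cH:3][cH:5][cH:2]1.[CH:8]#[CH:6]>>O=C1O[C@H:4]2[CH:3]=[CH:5][C@@H:2]1[CH:8]=[CH:6]2`

`O=c1o[cH:4][cH:3][cH:5][cH:2]1.CS[C:8]#[CH:6]>>CS[C:8]1=[CH:6][C@H:4]2OC(=O)[C@@H:2]1[CH:5]=[CH:3]2`

Taken from left to right as drawn, the one reaction is a Diels-Alder reaction of a 2-pyrone with an alkyne and so is the other.

One group separates the two reactions: on C8 the hydrogen member carries a hydrogen atom, and the methylthio member carries a methylthio group. On the left-hand side of each reaction stand two molecules, the pyrone ring and an alkyne whose two carbons are C8 and C6. On the right-hand side stands one bicyclic molecule. The bond changes are the same in both reactions. Two new bonds form, C2-C8 and C4-C6, and no pair of atoms bonded on the left-hand side comes apart. C8-C6 is a triple bond on the left-hand side and a double bond on the right-hand side. Within the old pyrone ring, C5-C3 rises to a double bond, while C2-C5 and C3-C4 each drop to a single bond. The changed group stands on C8 on both sides, and C8 is an atom whose bonds change. On the left-hand side C8 is an alkyne carbon; on the right-hand side it is bonded to C2 and doubly bonded to C6. In the methylthio member the sulfur is attached directly to C8, and the methyl group sits further off, on the sulfur.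

Neither kind of energy has structures of its own: structures and harmonic frequencies are those of B3LYP-D3(BJ)/def2-SVP; lower means more negative or less positive, and a lower member is named only where the two differ by more than 1.0 kcal/mol; either member's reaction energy is a difference between the separate, relaxed molecules of the two sides: right-hand side less left-hand side; only the kind of energy changes; level and medium stay B3LYP-D3(BJ)/def2-SVP and the gas phase; each free energy is that of ideal gases at 1 atm and 298.15 K; both reactions join two molecules into one; the entropy lost with the free motion of two molecules enters only the free energy, with a plus sign. The hydrogen member has a reaction energy of -37.4 kcal/mol in electronic energy, the methylthio member one of -39.8 kcal/mol: the methylthio member is lower in reaction energy by 2.4 kcal/mol. The reaction energies in free energy are -21.4 kcal/mol (the hydrogen member) and -21.6 kcal/mol (the methylthio member): a difference of 0.2 kcal/mol, too close to call. The difference, the methylthio member's reaction energy less the hydrogen member's, is what a formal exchange would cost or give: the methylthio member's reaction forwards together with the hydrogen member's backwards. As the kind of energy changes, the hydrogen member's reaction energy shifts by +16.0 kcal/mol, the methylthio member's by +18.2 kcal/mol; the difference reads -2.4 kcal/mol in electronic energy and -0.2 kcal/mol in free energy and so changes by 2.2 kcal/mol. In this class, where 533 pairs of 315 reactions are counted, the median shift of a reaction energy is 17.9 kcal/mol in size, the median change of a difference 0.6 kcal/mol; eight in ten differences change by 1.9 kcal/mol or less; a lower member can be named in electronic energy in 414 pairs: in free energy the same member is lower in 359, the other in 2, and the call is too close in 53; that count includes this pair. On a further pair from this class, the difference in electronic energy is kept as the estimate in free energy, with 1.9 kcal/mol either way covering eight cases out of ten; the ranking is kept in 359 of 414 ranked pairs; single reaction energies are shifted at least twice as much, 17.9 kcal/mol against 0.6 kcal/mol in the median; agreement between the two settings is counted; the accuracy of the harmonic treatment is a separate matter. Held against that rule, this pair's difference changes by 2.2 kcal/mol, outside the rule's 1.9 kcal/mol; in electronic energy the lower reaction energy belongs to the methylthio member; in free energy the call is too close.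

How often such an estimate holds was counted on some computed cases of the class; for further cases it may hold less often.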